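Picture somebody who is handed only the drawn structures, `C/C(CO)=N/O` on one side and `C=C(CO)N=O` with `[H][H]` on the other. To the forecaster this was a loss of dihydrogen through a ring of six atoms. The forecaster reasoned that two hydrogens would leave joined to each other. It reasoned that the electrons freed in this way would be taken up by the chain of carbon, carbon, nitrogen and oxygen.

How high would the barrier be? The forecaster argued that such an elimination should be costly, since two strong bonds to hydrogen would have to be given up. It thought that the two hydrogens would have to meet over a wide gap, with only the ring to bring them near each other. The forecaster also judged that the product should be much poorer in energy terms than the oxime, since the new nitrogen-oxygen double bond was thought to be weak.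

Where would the transition state lie? The forecaster inferred that this cost should push it toward the product side. It expected the carbon-hydrogen bond at the methyl group to be well stretched there, and it expected the bond between the two hydrogens to be close to made. The hydroxymethyl group was thought to be a spectator.

Now look at the labelled reaction yourself: `OC/[C:6](=[N:1]\[OH:7])[CH3:5]>>OC[C:6]([N:1]=[O:7])=[CH2:5].[H][H]`. You can read the changes off the drawing. H5 sits on the methyl carbon C5, and H7 sits on the oxygen O7. C5-H5 breaks. O7-H7 breaks. H5-H7 forms. In the chain between them, C5-C6 rises to a double bond, C6-N1 drops to a single bond and N1-O7 rises to a double bond. Count the reacting atoms and you get the ring: C5, C6, N1, O7, H7 and H5, six in all.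

Bond orders (Wiberg, IAO basis) and IAO charges are ours, at B3LYP-D3(BJ)/def2-SVP on the geometries of the data set of Grambow, Pattanaik and Green, as is any energy named at that level. The saddle point and the energies at B97-D3/def2-mSVP are that set's own: electronic energies in the gas phase, each side as the set optimised it, the molecules of a side together as one complex. The set checked that the motion of the imaginary mode fits the bonds that change, and it reports no path followed down from the saddle point.

What does the ring look like at the saddle point? Take the reactant as your reference: the calculation gives a C5-H5 distance of 1.10 Å in the reactant and an O7-H7 distance of 0.98 Å. At the saddle point it gives lengths of 1.06 Å for H5-H7 and 1.51 Å for C5-H5 and 1.32 Å for O7-H7 at the transition state. For the new bond, the other reference is an H5-H7 distance of 0.75 Å in the products' complex.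

How far has each bond changed? On the shares of the change in bond order: H5-H7 has made 39% of its change in bond order at the transition state, C5-H5 has made 53% of its change in bond order, and O7-H7 has made 43% of its change in bond order. By this measure, H5-H7 is less far along than the forecaster's guess that it would be close to made. On the two bonds to hydrogen that break: the bond order of C5-H5 at the transition state, 0.45, and that of O7-H7, 0.49, are about the same. As an overall figure, on average the three forming and breaking bonds stand at 45% of their change in bond order at the transition state. The calculation also gives a synchronicity of 0.91 at the transition state.

And the chain? There the calculation finds C5-C6 with a bond order of 1.37 at the transition state, C6-N1 with a bond order of 1.39 and N1-O7 with a bond order of 1.32.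

You may ask what the two hydrogens carry. The hydroxyl hydrogen has 0.37 e on H7 in the reactant and 0.15 e on H7 at the transition state. The methyl hydrogen has 0.14 e on H5 in the reactant and 0.00 e on H5 at the transition state.

Now the energies, one at a time. The calculation gives a 92.1 kcal/mol barrier above the reactant. For the two sides set against each other it gives a reaction energy that comes to 42.6 kcal/mol. For the back reaction it gives a reverse barrier above the products' complex that comes to 49.5 kcal/mol.

That leaves the four items, taken in turn. On the height: the blind forecast of 68.0 kcal/mol for the barrier was 24.1 kcal/mol too low. On the new bond between the hydrogens: the blind forecast of 0.98 Å for H5-H7 at the transition state was 0.08 Å too short, which counts as a hit. On the bond at the methyl carbon: the forecast of 1.48 Å for C5-H5 was 0.03 Å too short, which counts as a hit. On the position of the saddle point: the blind forecast that the transition state would be late does not hold: the transition state is central.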